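`COC(=O)[N:1]=[N+:8]=[N-:2].C/[CH:7]=[CH:6]\C1CCC1`

What does "the barrier" of this step mean, and how far does its number depend on the way it is counted? In the azide, N1 carries the ester group, N8 stands in the middle with a formal positive charge, and N2 sits at the end with a formal negative charge. In the alkene, C6 carries a cyclobutyl ring and C7 a methyl group, and the two substituents are drawn cis. The reaction as drawn is `COC(=O)[N:1]=[N+:8]=[N-:2].C/[CH:7]=[CH:6]\C1CCC1>>COC(=O)[N:1]1[N:8]=[N:2][C@@H:7](C)[C@H:6]1C1CCC1`. The new bonds N1-C6 and N2-C7 close a ring of five atoms: N1, N8, N2, C7 and C6. C6-C7 drops to a single bond, and N1-N8 drops to a single bond. The step drawn here, read from left to right, is a 1,3-dipolar cycloaddition of an azide to an alkene.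

For the barrier, the forecaster reasoned that both partners must distort to reach the geometry in which two bonds form, and that this distortion should be the main cost. It expected the methyl group and the cyclobutyl ring to add to that cost. For the reaction energy, the forecaster reasoned that trading pi bonds for sigma bonds should release energy. It expected the substituted ring with its ester on nitrogen to take back a portion of that gain. The forecaster concluded that the step should run downhill.

For all that comes next, energies are given in electronic energy at ωB97M-V/def2-TZVP//B3LYP-D3(BJ)/def2-SVP in the gas phase and a barrier is counted from the separated molecules, unless something else is named. The calculation gives a 19.5 kcal/mol barrier above the separated molecules, in electronic energy at ωB97M-V/def2-TZVP//B3LYP-D3(BJ)/def2-SVP in the gas phase. On the height of the climb, the blind forecast of 23.0 kcal/mol for the barrier in electronic energy above the separated molecules at ωB97M-V/def2-TZVP//B3LYP-D3(BJ)/def2-SVP in the gas phase turned out 3.5 kcal/mol too high.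

A second starting point is the complex that the two partners form, and from there the calculation reports a 23.1 kcal/mol barrier above the complex of the two partners, in electronic energy at ωB97M-V/def2-TZVP//B3LYP-D3(BJ)/def2-SVP in the gas phase. Counted from the complex of the two partners the barrier in electronic energy at B3LYP-D3(BJ)/def2-SVP in the gas phase is 6.1 kcal/mol higher than counted from the separated molecules. One caution: in a basis of this size each partner borrows the other's basis functions once the two are close, which lowers the complex and the transition state by a few kcal/mol against the separated molecules (basis-set superposition).

The structures can stay as they are while the energy is taken by other methods. Keeping the structures of the saddle point and of the minima on both sides as B3LYP-D3(BJ)/def2-SVP gave them, the barrier in electronic energy above the separated molecules in the gas phase is 12.0 kcal/mol at B3LYP-D3(BJ)/def2-SVP, 18.3 kcal/mol at B3LYP/6-31G(d), 10.3 kcal/mol at B3LYP-D3(BJ)/6-31G(d), 22.2 kcal/mol at M06-2X/def2-TZVP and 19.5 kcal/mol at ωB97M-V/def2-TZVP. Each of the following shifts starts from the method that supplied the geometries. In electronic energy in the gas phase, the change from B3LYP-D3(BJ)/def2-SVP to B3LYP/6-31G(d)//B3LYP-D3(BJ)/def2-SVP raises the barrier, counted from the separated molecules, by 6.3 kcal/mol. In electronic energy in the gas phase, the change from B3LYP-D3(BJ)/def2-SVP to B3LYP-D3(BJ)/6-31G(d)//B3LYP-D3(BJ)/def2-SVP lowers the barrier, counted from the separated molecules, by 1.7 kcal/mol. In electronic energy in the gas phase, the change from B3LYP-D3(BJ)/def2-SVP to M06-2X/def2-TZVP//B3LYP-D3(BJ)/def2-SVP raises the barrier, counted from the separated molecules, by 10.2 kcal/mol.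

Two continuum treatments of each of two solvents come last. Going from the gas phase to a conductor-like polarizable continuum model of acetonitrile at B3LYP-D3(BJ)/def2-SVP, in electronic energy, moves the barrier, counted from the separated molecules, by 0.7 kcal/mol: the two values count as about the same. Going from the gas phase to the SMD (solvation model based on density) continuum model of acetonitrile at B3LYP-D3(BJ)/def2-SVP, in electronic energy, moves the barrier, counted from the separated molecules, by 0.3 kcal/mol: the two values count as about the same. The second solvent comes next. Going from the gas phase to a conductor-like polarizable continuum model of toluene at B3LYP-D3(BJ)/def2-SVP, in electronic energy, moves the barrier, counted from the separated molecules, by 0.5 kcal/mol: the two values count as about the same. Going from the gas phase to the SMD (solvation model based on density) continuum model of toluene at B3LYP-D3(BJ)/def2-SVP, in electronic energy, moves the barrier, counted from the separated molecules, by 0.4 kcal/mol: the two values count as about the same.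

What remains is where the step leads. The path closes with a reaction energy of -29.5 kcal/mol between the minima at the two ends of the path, in electronic energy at ωB97M-V/def2-TZVP//B3LYP-D3(BJ)/def2-SVP in the gas phase. The geometry's own method reports a reaction energy of -24.6 kcal/mol between the minima at the two ends of the path, in electronic energy at B3LYP-D3(BJ)/def2-SVP in the gas phase. The whole step carries a reaction energy of -33.1 kcal/mol between the separate, relaxed molecules of the two sides, in electronic energy at ωB97M-V/def2-TZVP//B3LYP-D3(BJ)/def2-SVP in the gas phase. The blind forecast of -22.0 kcal/mol for the reaction energy in electronic energy between the separate, relaxed molecules of the two sides at ωB97M-V/def2-TZVP//B3LYP-D3(BJ)/def2-SVP in the gas phase turned out 11.1 kcal/mol too high.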